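`C/[CH:1]=[C:3](\C(F)F)[O:7][B:6](C)C.C[CH:2]=[O:4]`

The bonds to be made are C1-C2 and B6-O4, and the bond to be broken is O7-B6, in the labelled reaction `C/[CH:1]=[C:3](\C(F)F)[O:7][B:6](C)C.C[CH:2]=[O:4]>>C[C@H:1]([C:3](C(F)F)=[O:7])[C@@H:2](C)[O:4][B:6](C)C`. The step drawn here, read from left to right, is an aldol addition of a boron enolate to an aldehyde over a ring of six in which boron passes from the enolate's oxygen to the aldehyde's. The left side holds two molecules. The enolate has a methyl group on C1 and a difluoromethyl group on C3, and as drawn these two groups stand on one side of the C1-C3 double bond. C3 also bears O7, and O7 bears B6, a boron atom with two methyl groups. The other molecule is acetaldehyde, whose carbonyl carbon C2 bears a methyl group and a hydrogen, and whose carbonyl oxygen is O4. The right side holds a single molecule, a ketone with C3 as its carbonyl carbon and O7 as its carbonyl oxygen. The new C1-C2 bond joins the carbon chain of the enolate to the carbon of the aldehyde. The new B6-O4 bond puts the boron atom with its two methyl groups on the oxygen of the aldehyde, and O7-B6 is lost. C3-O7 rises to a double bond, C1-C3 drops to a single bond, and O4-C2 drops to a single bond. C1 and C2 each carry a double bond on the left and are stereocentres on the right, each with a configuration defined in the drawing. Both reaction energies are differences between the separate, relaxed molecules of the two sides, product side less reactant side; the class is one in which two molecules become one; the level is B3LYP-D3(BJ)/def2-SVP in the gas phase, for geometries and harmonic frequencies too; each species counts as an ideal gas at 1 atm, 298.15 K; what is called the entropy term is minus the temperature times the change of entropy: plus where entropy is lost, minus where it is gained. A correction of +16.9 kcal/mol leads from this step's reaction energy of -27.3 kcal/mol in electronic energy to -10.4 kcal/mol in free energy. The entropy term alone comes to +13.7 kcal/mol: the product is one molecule where two moved and turned freely, and that motion is now vibration; the rest of the correction, +3.2 kcal/mol, is zero-point energy and thermal enthalpy. For the 30,148 computed steps of whatever class in which two molecules become one, the largest with 28 non-hydrogen atoms, the corrections centre on a median of +18.1 kcal/mol, with four in five between +16.0 kcal/mol and +19.8 kcal/mol; without a class to go by, the rule by the count of molecules gives the estimate: the electronic reaction energy plus 18.1 kcal/mol, with a margin of 2.1 kcal/mol. That count is mostly of cycloadditions, though, and a whole class of any kind can lie outside its margin, often at about 15 kcal/mol. +16.3 kcal/mol is the median correction of 70 counted steps of this one class; four in five of them lie from +15.0 kcal/mol to +16.9 kcal/mol; this step's own correction lies at the upper end of that range. The class's own rule puts the reaction energy in free energy of a further step of the class at its electronic reaction energy plus 16.3 kcal/mol, margin 1.3 kcal/mol, that range's farthest reach from its median, which covers at least four in five of the counted steps; both margins are on the correction between the two kinds of energy, neither on the level's own error. Worked on this step, the rule by the count of molecules gives -9.2 kcal/mol; the calculation has -10.4 kcal/mol; the two lie 1.2 kcal/mol apart, inside the count's margin of 2.1 kcal/mol. The class's rule on this step: -27.3 kcal/mol plus 16.3 kcal/mol gives -11.0 kcal/mol, which lies 0.6 kcal/mol from the computed -10.4 kcal/mol, inside the class's margin of 1.3 kcal/mol; the nearer estimate is the class's.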